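Question: how does `[H]/N=C(\C)C(C)(C)C(C)(N)O` come apart into `CC(C)=C(C)N` and `[H]/N=C(\C)O`, where does the transition state lie on the path, and how high is the barrier?

Start with the groups as drawn in `[H]/[N:3]=[C:8](\C)[C:5](C)(C)[C:4](C)(O)[NH2:1]`. C4 carries a methyl group, a hydroxyl group and the amino nitrogen N1, and H1 is one of the hydrogens on N1. C5, the neighbour of C4, carries two methyl groups and is joined to C8. C8 bears one methyl group and is doubly bonded to N3, an imine nitrogen with one hydrogen of its own. Going round from N1 over H1 to N3, C8, C5 and C4 gives six atoms, and the reacting atoms form a ring of six atoms at the transition state.

The bonds that must change can be read from the two products. N3-H1 forms. N1-H1 breaks, and C5-C4 breaks, which separates the two fragments. C8-N3 drops to a single bond, C8-C5 rises to a double bond, and C4-N1 rises to a double bond. One fragment keeps C8, C5 and N3 with the former H1 now on the nitrogen. The other keeps C4, N1, the hydroxyl group and one methyl group.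

What would one expect from the structures alone? The forecaster reasoned that heavy substitution at both ends of the breaking carbon-carbon bond should ease the cleavage. It reasoned that the hydroxyl and amino groups should steady positive character growing on C4, and that the lone pair on N1 should push into the new double bond. The forecaster thought that N3 would accept the hydrogen readily. Against this, the forecaster argued that cutting a full single bond between two carbons would still cost a good deal of activation, and its guessed barrier was a balance of these points. The forecaster pictured the hydrogen transfer between the two nitrogens as the driving event, so it expected N1-H1 to change ahead of C5-C4. The forecaster judged the fragmentation to be moderately endothermic, so the transition state should be central. The whole change was expected to run in a single stage.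

Now the path, from the reactant end. Two conventions come first: unless something else is named, an energy here is an electronic energy at B3LYP-D3(BJ)/def2-SVP in the gas phase, and a barrier is counted from the minimum at the reactant end of the path; and by bond order is meant the Wiberg bond order in the IAO basis, by charge the IAO charge. At the start of the stretch, look at where H1 stands between the two nitrogens and at the length of the carbon-carbon bond: at 1% of the stretch of the path in which the bonds change the electronic energy at B3LYP-D3(BJ)/def2-SVP in the gas phase is 7.2 kcal/mol above the minimum at the reactant end of the path, with N3-H1 at 1.87 Å (bond order 0.08), N1-H1 at 1.03 Å (0.84), C5-C4 at 1.72 Å (0.84).

Where is the top? The transition state comes at 59% of the stretch of the path in which the bonds change. The climb to it comes out as a barrier of 30.9 kcal/mol in electronic energy above the minimum at the reactant end of the path at B3LYP-D3(BJ)/def2-SVP in the gas phase. On the same geometry, a second functional yields a barrier of 40.2 kcal/mol in electronic energy above the minimum at the reactant end of the path at ωB97M-V/def2-TZVP//B3LYP-D3(BJ)/def2-SVP in the gas phase. As to the height, the blind forecast of 33.0 kcal/mol for the barrier in electronic energy above the minimum at the reactant end of the path at B3LYP-D3(BJ)/def2-SVP in the gas phase came out 2.1 kcal/mol too high. On the location of the saddle point, the blind forecast that the transition state would be central holds: judged by how far the bond changes have come, the transition state is central.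

Beyond the top, look again at the same three distances, and at which nitrogen now has H1: at 75% of the stretch of the path in which the bonds change the electronic energy at B3LYP-D3(BJ)/def2-SVP in the gas phase is 23.1 kcal/mol above the minimum at the reactant end of the path, with N3-H1 at 1.05 Å (bond order 0.74), N1-H1 at 1.62 Å (0.17), C5-C4 at 2.40 Å (0.13).

What remains is how the changes are timed. For the two bonds to H1, along the path N1-H1 and N3-H1 change together. The sequence of hydrogen transfer and cleavage: the blind forecast that N1-H1 would change before C5-C4 along the path stays open: the calculation does not settle it. The forecast that the path would run in one stage holds: the path runs in one stage.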